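The forecaster saw the drawn structures, the bonds marked to change, the level and the medium, and it saw no number from the calculation. What it could not see was any energy, any length at the transition state, or the shape of that saddle point. Here is what lay in front of it: `Cc1cc(C)nc(n1)O[C@@H]([C:6]([O-:2])=O)C(c1ccccc1)(Cc1ccccc1)c1ccccc1.[CH2:9](C(=O)NC)[Cl:1]>>c1cccc(C([C@@H](Oc2nc(cc(C)n2)C)[C:6](=O)[O:2][CH2:9]C(=O)NC)(Cc2ccccc2)c2ccccc2)c1.[Cl-:1]`.

The drawing shows a halide displacement at carbon by a carboxylate.

The substrate is a carboxylate, and O2 is one of the two oxygens on C6. The chloroacetamide carries Cl1 on C9, a methylene next to the amide carbonyl. On the right, O2-C9 is a new bond, C9-Cl1 is lost, and the product is an ester with chloride beside it. Two questions stand open: how large is the barrier, and how long are the two changing bonds at the saddle point?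

The forecaster reasoned that a bare carboxylate meeting a neutral molecule should be a strong nucleophile. It reasoned that the saddle point should lie close to the separated reactants in electronic energy, or slightly below them. The forecaster argued that bringing two molecules together would cost free energy, and that this cost should make up the barrier. For the lengths, the forecaster pictured a saddle point with C9-Cl1 stretched past its length in the reactant. It expected O2-C9 to be a good deal longer there than in the product. The forecaster guessed a figure for the barrier and for each of these two lengths.

The neural network potential OrbMol v2 gave both energies and geometries.

Barriers start from the isolated molecules, in gas-phase free energy (Grimme's treatment of low modes, 1 atm and 298 K), except where stated.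

For the height of this step, the computation returns a 17.9 kcal/mol barrier. The blind forecast of 9.0 kcal/mol for the barrier lies 8.9 kcal/mol under the calculated value. The barrier belongs to a single starting conformer.

Next comes the geometry of the saddle point, the one picture between the two sides. The optimised structure shows O2-C9-Cl1 at 173° in the transition state. The bond that breaks is the one to look at now. The chloroacetamide has C9-Cl1 of length 1.79 Å at the path's start. The saddle point shows C9-Cl1 at 2.26 Å at the saddle point. The forecast of 2.20 Å for C9-Cl1 is 0.06 Å shorter than the calculated value.

Charges and Wiberg bond orders are from GFN2-xTB. The same picture carries a C9-Cl1 bond order of 0.47 at the transition state and an O2-C9 bond order of 0.36. On the carboxylate side, the computed structure has a C6-O2 bond order of 1.34.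

That leaves the bond that forms. In the ester, the calculation gives an O2-C9 length of 1.43 Å at the product end of the path. The saddle point has O2-C9 measuring 1.99 Å at the transition state. On the oxygen side, the guess of 1.95 Å for O2-C9 is 0.04 Å shorter than the calculated value. The potential imitates ωB97M-V with def2-TZVPD.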